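`C[c:2]1[n:1][n:3][cH:7][n:11][n:10]1.CC(=O)N[C:5](C)=[CH2:9]>>CC(=O)N[C@@:5]1(C)[C@:2]2(C)[N:1]=[N:3][C@@H:7]([N:11]=[N:10]2)[CH2:9]1`

`C[c:2]1[n:1][n:3][cH:7][n:11][n:10]1.C[C:5](C)=[CH2:9]>>C[C@:2]12[N:1]=[N:3][C@H:7]([N:11]=[N:10]1)[CH2:9][C:5]2(C)C`

One class holds both reactions shown: taken from left to right as drawn, either one is a Diels-Alder reaction of an azine with an alkene or allene.

The acetamido member and the methyl member start from the same azine: a six-membered ring of C2, N1, N3, C7, N11 and N10, with a methyl group on C2 and a hydrogen on C7. Its partner on the left-hand side is an alkene in both cases, with a methylene carbon, C9, double-bonded to C5, and with one methyl group on C5. The right-hand side of each reaction is a single bridged bicycle, in which three two-atom bridges join C2 to C7: N1-N3, N10-N11 and C5-C9.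

The new bonds are the same in both members: C2-C5 forms and C7-C9 forms. C5-C9 drops to a single bond. In the old azine ring, C2-N1, C2-N10, N3-C7 and N11-C7 each drop to a single bond, and N1-N3 and N10-N11 each rise to a double bond.

The one changed group stands on C5. The acetamido member has an acetamido group there, bound through its nitrogen, and the methyl member has a second methyl group. On both sides of each reaction this group sits directly on C5, an atom whose bonds change.

Structures are not part of the comparison: reactants and products are the gas-phase ones in both media; which member has the lower, that is the more negative, reaction energy is said only for differences above 1.0 kcal/mol; both reaction energies are defined alike: the difference between the separate, relaxed molecules of the two sides, with the left-hand side subtracted; neither the kind of energy nor the level changes: each number is an electronic reaction energy at B3LYP-D3(BJ)/def2-SVP.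

In the gas phase the reaction energy of the acetamido member is -17.8 kcal/mol and that of the methyl member -19.8 kcal/mol; the difference comes to 2.0 kcal/mol, and the lower value belongs to the methyl member.

The acetamido member's reaction energy in a conductor-like polarizable continuum model of toluene amounts to -16.4 kcal/mol, the methyl member's to -19.4 kcal/mol; the difference comes to 3.0 kcal/mol, and the lower value belongs to the methyl member.

Run the methyl member's reaction forwards and the acetamido member's backwards, on paper: the energy of that exchange is the methyl member's reaction energy less the acetamido member's.

From the gas phase to the conductor-like model of toluene, +1.4 kcal/mol is the shift of the acetamido member's reaction energy and +0.4 kcal/mol that of the methyl member's; the difference reads -2.0 kcal/mol in the gas phase and -3.0 kcal/mol in the conductor-like model of toluene and so changes by 1.0 kcal/mol.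

From 277 reactions of this class 319 pairs were formed and counted: one reaction energy shifts by 0.9 kcal/mol and a pair's difference by 0.4 kcal/mol (median sizes); in eight pairs out of ten the difference changes by 0.7 kcal/mol at most; 233 pairs can be ranked in the gas phase, and in the conductor-like model of toluene the ranking is unchanged in 217, reversed in none and lost, as too close, in 16; this pair was itself counted for the class.

In the case of one more pair from this class, no correction is applied: the difference in the gas phase is taken over in the conductor-like model of toluene, and eight times out of ten that misses by 0.7 kcal/mol or less; of the 233 ranked pairs the ranking survives in 217; one reaction energy alone shifts by 0.9 kcal/mol in the median, at least double the 0.4 kcal/mol of a difference; agreement between the two settings is counted; the accuracy of the continuum model is a separate matter.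

In this pair the difference changes by 1.0 kcal/mol, outside the rule's 0.7 kcal/mol; in the gas phase as in the conductor-like model of toluene, the lower reaction energy belongs to the methyl member.

How often such an estimate holds was counted on some computed cases of the class; for further cases it may hold less often.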